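On the board we have the reactant side as drawn: a three-membered ring of one nitrogen and two carbons, the nitrogen carrying a methyl group, one ring carbon carrying an amino group and a vinyl group, and beside it a hydrogen molecule.

`C[N:1]1C[C:2]1(N)[CH:4]=[CH2:6].[H][H]>>C[NH:1]C/[C:2](N)=[CH:4]/[CH3:6]`

Two bonds form, C6-Ha and N1-Hb, and two bonds break, Hb-Ha and N1-C2. For the names we use at this board, partner A is `[H][H]`, which bears Hb and Ha, and partner B is `[CH2:6]=[CH:4][C:2]1(N)C[N:1]1C`, which bears N1, C2, C4 and C6. In the calculation the reactant end of the path is one complex in which the two partners lie side by side.

The Wiberg bond orders (IAO basis, at B3LYP-D3(BJ)/def2-SVP) of the bonds that change, each at the reactant end of the path, at the transition state and at the product end: C6-Ha 0.00, 0.25, 0.96; N1-Hb 0.02, 0.42, 0.92; Hb-Ha 0.97, 0.52, 0.00; N1-C2 0.90, 0.21, 0.03; C2-C4 1.02, 1.31, 1.76; C6-C4 1.94, 1.54, 1.05.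

N1-C2 is the ring bond between the methylated nitrogen and the carbon that holds the amino and vinyl groups, and C6-Ha sits at the terminal methylene end of the vinyl group; among the bonds that form or break the one furthest along at the transition state is N1-C2, which breaks, at 79% of its change in bond order; the one least far along is C6-Ha, which forms, at 26%. The synchronicity at the transition state is 0.79: it is counted only over the bonds that form or break (C6-Ha, N1-Hb, Hb-Ha and N1-C2), not over those that only change their order, and 1 would mean that all of them have gone through the same share of their change in bond order. Partner B holds the three-membered ring and the vinyl group, partner A is the hydrogen molecule, and to reach its shape at the transition state partner B needs 41.4 kcal/mol of electronic energy and partner A 13.0 kcal/mol at B3LYP-D3(BJ)/def2-SVP in the gas phase: the larger part of the distortion is partner B's. Between the ring-bearing partner B and the Hb-Ha pair the computed structure has an electronic interaction energy of -14.3 kcal/mol between the two distorted partners at the transition state at B3LYP-D3(BJ)/def2-SVP in the gas phase.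

Again reactant end, transition state, product end of the path: the named atoms' IAO charges, at B3LYP-D3(BJ)/def2-SVP, in e: Ha -0.04, -0.18, 0.11; Hb 0.02, 0.10, 0.22; N1 -0.29, -0.37, -0.39; C2 0.21, 0.17, 0.09; C4 -0.15, -0.22, -0.23; C6 -0.29, -0.23, -0.38.

Ha is the hydrogen that ends up in the new methyl group at C6, with Hb as its only neighbour at the start, and of the three places it is at the transition state that Ha is most negative: by 0.14 e against the reactant end of the path, by 0.29 e against the product end. Reactant end of the path, transition state, product end: in that order, the sum of the Wiberg orders of the changing bonds that end at one atom: Ha (C6-Ha and Hb-Ha): 0.97, 0.77, 0.96, the transition state's the lowest of the three. Lowest at the transition state, by 0.10 or more against both ends, in 95, neither lowest nor highest by that much in 5, highest in 0: that is how the sum of the orders of an atom's changing bonds stands in every 100 named atoms, in the steps computed for this set as this one was, that have two or more such bonds and are more negative at the transition state than at either end of the path; Ha is among the 95 with the lowest sum at the transition state.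

With the reacting atoms closed into a ring of six atoms at the transition state, we arrive at a barrier of 51.7 kcal/mol in electronic energy above the separated molecules at ωB97M-V/def2-TZVP//B3LYP-D3(BJ)/def2-SVP in the gas phase.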